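`C1C[N+:5]([O-:2])=[CH:4]C1.C1CC[C:7](=[S:9])CC1`

Notes for later: the ring to watch has five atoms, O2, N5, C4, S9 and C7, and it is the one closed on the right-hand side of `C1C[N+:5]([O-:2])=[CH:4]C1.C1CC[C:7](=[S:9])CC1>>C1CC[C:7]2(CC1)[O:2][N:5]1CCC[C@@H:4]1[S:9]2`. As drawn, from left to right, this step is a 1,3-dipolar cycloaddition of a nitrone to a thiocarbonyl group. On the left stand two separate molecules. `[O-:2][N+:5]1=[CH:4]CCC1` is the nitrone, a five-membered ring with N5 as its one heteroatom; N5 carries the formal plus charge, O2 the formal minus charge, and C4, the ring carbon double-bonded to N5, bears one hydrogen. `[S:9]=[C:7]1CCCCC1` is a six-membered carbocycle whose ring carbon C7 is double-bonded to S9 as the thiocarbonyl group, and C7 bears no hydrogen. On the right stands one molecule, `C1CC[C:7]2(CC1)[O:2][N:5]1CCC[C@@H:4]1[S:9]2`. Two bonds are new: C4-S9 and O2-C7. C4-N5 drops to a single bond, and S9-C7 drops to a single bond. Both formal charges are gone from the drawing. C7 is now a spiro centre, shared by the six-membered carbocycle and the new ring, and it carries O2 and S9 as its two heteroatoms. C4 and N5 are the fusion atoms between the new ring and the old five-membered ring. C4 is drawn as a stereocentre with a defined configuration, the one such centre drawn in the product.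

The level is B3LYP-D3(BJ)/def2-SVP in the gas phase, for geometries and harmonic frequencies too; both reaction energies are taken between the separate, relaxed molecules of the two sides, the reactant side's energy being taken off the product side's; in this class two molecules become one; free energies are for ideal gases at 298.15 K, each species at 1 atm. For this step the calculation gives a reaction energy of -26.6 kcal/mol in electronic energy and of -9.8 kcal/mol in free energy: its correction is +16.8 kcal/mol. The entropy term alone comes to +14.7 kcal/mol: the product is one molecule where two moved and turned freely, and that motion is now vibration; the remaining +2.1 kcal/mol of the correction comes from zero-point energy and thermal enthalpy. Leaving the class aside and counting all 22,021 computed steps in which two molecules become one, none larger than 28 non-hydrogen atoms, the middle one of the corrections is +18.1 kcal/mol; four in five stay between +16.1 kcal/mol and +19.7 kcal/mol; a step of an unknown class can go by this: add 18.1 kcal/mol to its electronic reaction energy, give or take 2.0 kcal/mol. That margin comes from the classes counted, most of them cycloadditions, and does not hold for every class: many steps that join two molecules add only about 15 kcal/mol. Counting this class alone, 40 steps give a median correction of +16.9 kcal/mol, four in five between +15.8 kcal/mol and +17.7 kcal/mol; this step lies inside that range. The class's rule gives a further step's reaction energy in free energy as its electronic reaction energy plus 16.9 kcal/mol, give or take 1.1 kcal/mol, as far as that range reaches from the median; the margins told here describe the correction's spread, not the reaction energy's accuracy. For this step the count of molecules alone leads to -8.5 kcal/mol, the calculation to -9.8 kcal/mol: a gap of 1.3 kcal/mol, inside the count's margin of 2.0 kcal/mol. The class's rule on this step: -26.6 kcal/mol plus 16.9 kcal/mol gives -9.7 kcal/mol, 0.1 kcal/mol from the computed -9.8 kcal/mol, inside the class's margin of 1.1 kcal/mol; the nearer estimate is the class's.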